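Look at what sits on the reacting atoms in this reaction: `N#CC[C:2](CC#N)=[C:1]=O.C[C:3]#[CH:7]>>C[C:3]1=[CH:7][C:1](=O)[C:2]1(CC#N)CC#N`. The step drawn here, read from left to right, is a [2+2] cycloaddition of a ketene with an alkyne to a cyclobutenone. Start with the ketene, `N#CC[C:2](=[C:1]=O)CC#N`. Its two cumulated double bonds run from C2 through C1 to an oxygen atom. What does C2 carry? Two identical arms, each a methylene group with a cyano group at its end, and no hydrogen. And C1? It has no substituent at all, only its double bond to C2 and its double bond to the oxygen. Now the alkyne, `[CH:7]#[C:3]C`. Its triple bond joins C3 and C7. C3 bears a methyl group, and C7 is the terminal carbon, bearing one hydrogen. The two ends of the alkyne are different, and so are the two carbons of the ketene. Which end meets which carbon? The labels tell you: C3, the carbon with the methyl group, bonds to C2, and C7, the carbon with the hydrogen, bonds to C1. Two bonds form, then: C2-C3 and C1-C7. C2-C1 drops to a single bond, and C7-C3, a triple bond in the alkyne, is a double bond in `C[C:3]1=[CH:7][C:1](=O)[C:2]1(CC#N)CC#N`. What is new in that product? A four-membered ring of C1, C2, C3 and C7. In it, C1 is a carbonyl carbon, C2 holds both cyano-bearing arms, C3 keeps its methyl group and C7 its hydrogen, and the ring's double bond lies between C3 and C7. Both barriers are electronic energies in the gas phase, counted from the separated molecules, on geometries from B3LYP-D3(BJ)/def2-SVP. The barrier of this step: 16.7 kcal/mol at B3LYP-D3(BJ)/def2-SVP; 23.7 kcal/mol at ωB97M-V/def2-TZVP; the move, +7.0 kcal/mol. That move has a median of +6.7 kcal/mol in its class (70 steps computed alike) and runs from +5.8 kcal/mol to +8.1 kcal/mol in eight of ten: this step lies inside that span. For a next step of this class computed alike: add the class's median to the barrier at B3LYP-D3(BJ)/def2-SVP and allow for 1.4 kcal/mol: in eight of ten or more of these steps the sum lay that near the barrier at ωB97M-V/def2-TZVP. For this step the sum is 23.4 kcal/mol and the barrier at ωB97M-V/def2-TZVP 23.7 kcal/mol: 0.3 kcal/mol apart, within the allowance; taken as it is, the barrier at B3LYP-D3(BJ)/def2-SVP misses that at ωB97M-V/def2-TZVP by 7.0 kcal/mol; this step is one of the 70 steps counted.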